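`CC(=O)[N-:4]/[N+:1](C)=[N:3]/C.C1COC([C:7]#[CH:9])O1`

Two new bonds have to be made, N3-C9 and N4-C7, while N3-N1 drops to a single bond and the triple bond C9-C7 becomes a double bond. As drawn, this closes a five-membered ring of N4, N1, N3, C9 and C7. The first member of the pair is the reaction `CC(=O)[N-:4]/[N+:1](C)=[N:3]/C.C1COC([C:7]#[CH:9])O1>>CC(=O)[N:4]1[N:1](C)[N:3](C)[CH:9]=[C:7]1C1OCCO1`, and the second is `CC(=O)[N-:4]/[N+:1](C)=[N:3]/C.c1ccc([C:7]#[CH:9])nc1>>CC(=O)[N:4]1[N:1](C)[N:3](C)[CH:9]=[C:7]1c1ccccn1`. Both start from `C/[N:3]=[N+:1](\C)[N-:4]C(C)=O`, and the two alkynes differ in one group alone. The alkyne `[CH:9]#[C:7]C1OCCO1` carries a dioxolane ring on C7, and the alkyne `[CH:9]#[C:7]c1ccccn1` carries a pyridine ring on the same atom. The change stands directly on an atom that gains a bond, in N4-C7, and next to C9, the other carbon that gains one.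

What does this exchange do to the barrier, and where does each step end? What becomes of the two new bonds on the way up?

For every energy that comes below, the level is ωB97M-V/def2-TZVP//B3LYP-D3(BJ)/def2-SVP in the gas phase and the energies are given in electronic energy, unless something else is named; a barrier is counted from the complex of the two partners. In the calculation, going from the 2-pyridyl member to the 1,3-dioxolan-2-yl member raises the barrier in electronic energy above the complex of the two partners at ωB97M-V/def2-TZVP//B3LYP-D3(BJ)/def2-SVP in the gas phase by 1.8 kcal/mol, from 18.8 kcal/mol to 20.6 kcal/mol.

The transition states come next, one bond at a time. Charges are IAO charges and bond orders are Wiberg bond orders in the IAO basis, at B3LYP-D3(BJ)/def2-SVP. The group stands on C7. The bond to ask about is N4-C7, set against N3-C9, the other new bond. Which of the two has come further in the member with the pyridine ring? N3-C9 is further along than N4-C7 at the transition state of the 2-pyridyl member. How evenly do the two new bonds change in each member? The synchronicity at the transition state of the 1,3-dioxolan-2-yl member, 0.88, is larger than that at the transition state of the 2-pyridyl member, 0.66. Where do the two saddle points stand on the path? In the calculation, the transition state is early in both members. Taking up the new bonds again and the nitrogen atoms at their ends, the two members are about the same in the mean share of their change in bond order that the two forming bonds have made, the charge on N3 and the charge on N4, all at the transition state.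

That leaves the two carbon atoms of the alkyne. What charge does each carry at the saddle point? At the atom bearing the group, the charge on C7 at the transition state of the 2-pyridyl member, -0.03 e, is more positive than that at the transition state of the 1,3-dioxolan-2-yl member, -0.06 e. At its neighbour, the charge on C9 at the transition state of the 2-pyridyl member, -0.16 e, is more positive than that at the transition state of the 1,3-dioxolan-2-yl member, -0.19 e.

The remaining question concerns the end of the path, where both products hold the five-membered ring with the group on C7. Set side by side, the reaction energy in electronic energy between the minima at the two ends of the path at ωB97M-V/def2-TZVP//B3LYP-D3(BJ)/def2-SVP in the gas phase for the 1,3-dioxolan-2-yl member, -49.4 kcal/mol, is higher than that for the 2-pyridyl member, -55.6 kcal/mol.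

The method that supplied the geometries has its own figures for the barrier. It comes to a 14.9 kcal/mol barrier in electronic energy above the complex of the two partners at B3LYP-D3(BJ)/def2-SVP in the gas phase for the 2-pyridyl member. It likewise comes to a 16.3 kcal/mol barrier in electronic energy above the complex of the two partners at B3LYP-D3(BJ)/def2-SVP in the gas phase for the 1,3-dioxolan-2-yl member.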